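What could the forecaster see, and what not? It saw two reactants, `C[C:1](C)=[CH2:4]` and `[H]/N=[CH:9]/[O:7]N`, and one product, `[H]/N=[CH:9]/[C:1](C)(C)[CH2:4][O:7]N`. It was told which bonds change. It saw no length, no bond order and no energy.

The drawn structures say this much to anyone. C1 bears two methyl groups and is doubly bonded to the methylene carbon C4. C9 is doubly bonded to a nitrogen and singly bonded to O7, and O7 bears an amino group. In the product C1-C9 is a new bond, C4-O7 is a new bond, C9-O7 is lost, and C1-C4 drops to a single bond. The reacting atoms C1, C4, O7 and C9 form a ring of four atoms at the transition state.

How high would the barrier be? The forecaster reasoned that a four-centre exchange of this kind is unfavourable in its orbitals and that the small ring of partial bonds would be costly. It thought that polarity would give some relief, with the aminooxy group expected to serve as a reasonable leaving group. The forecaster argued that the two methyl groups on C1 could support positive character there. Even with that help, it expected the barrier to remain high.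

How long would the changing bonds be? The forecaster pictured the new carbon-carbon bond as still long at the saddle point and expected the breaking carbon-oxygen bond to be considerably stretched. The forecaster concluded from these two lengths that the transition state would be central.

What has to be known before any number counts is where it comes from.

The saddle point and the energies are the RGD1 data set's: electronic energies at B3LYP-D3/TZVP in the gas phase, each side as the set optimised it, each molecule on its own. The set assigned the saddle point to this reaction with a trained classifier and reports no path followed from it at a DFT level. Bond orders (Wiberg, IAO basis) and IAO charges are ours, at B3LYP-D3(BJ)/def2-SVP on the set's geometries.

Now the geometry, one bond at a time. For the new carbon-carbon bond the optimised saddle point has a C1-C9 distance of 1.92 Å at the transition state. On this length, the forecast of 2.30 Å for C1-C9 is 0.38 Å longer than the calculated value. How stretched is the bond that breaks? The same structure shows a C9-O7 distance of 1.61 Å. The forecast of 1.90 Å for C9-O7 is 0.29 Å longer than the calculated value. The third side of the ring is the new carbon-oxygen bond, and the comparison inside the ring is this: C9-O7 at the transition state, 1.61 Å, is shorter than C4-O7, 1.90 Å.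

Lengths alone do not say what share of its change a bond has made. The bond orders speak to that: C1-C9 has made 51% of its change in bond order at the transition state, C4-O7 has made 42% of its change in bond order, and C9-O7 has made 40% of its change in bond order. The former double bond of the alkene has a C1-C4 bond order of 1.27. Over the ring as a whole, the three forming and breaking bonds have made 45% of their change in bond order on average, and the analysis assigns a synchronicity of 0.93 at the transition state. As to where the saddle point stands between the two sides: the blind forecast that the transition state would be central holds: this is a central transition state.

What remains is the energy. The calculation finds a reaction energy that comes to -9.2 kcal/mol. For the way back there is a reverse barrier of 65.4 kcal/mol above the product. In the forward direction the step has a barrier of 56.2 kcal/mol above the separate reactants. Against that number, the blind forecast of 45.0 kcal/mol for the barrier lies 11.2 kcal/mol under the calculated value. A second calculation, at the more reliable ωB97M-V/def2-TZVP//B3LYP-D3(BJ)/def2-SVP and with each molecule at its lowest located minimum, gives this step a forward barrier of 63.2 kcal/mol.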